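In the reaction `O=[C:2]=[CH2:4].CC(C)(C)[CH:5]=[C:1]=O>>CC(C)(C)[C@H:5]1[C:2](=O)[CH2:4][C:1]1=O`, the bonds to be made are C4-C1 and C2-C5, and none has to be broken outright. The step drawn here, read from left to right, is a [2+2] cycloaddition of two ketenes to a cyclobutane-1,3-dione. One partner is ketene itself, `[CH2:4]=[C:2]=O`, in which the methylene carbon C4 is double-bonded to the central carbon C2, and C2 carries the oxygen. The other partner, `CC(C)(C)[CH:5]=[C:1]=O`, is a ketene in which C5 bears one hydrogen and a tert-butyl group and is double-bonded to its central carbon C1, which carries the second oxygen. Each new bond joins the central carbon of one ketene to the outer carbon of the other: C4 attaches to C1, and C5 attaches to C2. C4-C2 drops to a single bond, and C5-C1 drops to a single bond. The product `CC(C)(C)[CH:5]1[C:2](=O)[CH2:4][C:1]1=O` has a four-membered ring in which the two carbonyl carbons, C1 and C2, stand opposite each other, with the methylene carbon C4 between them on one side and C5, with its tert-butyl group, on the other. The structures are the gas-phase ones throughout, and a solvent model is laid on them in single-point calculations; all barriers rest on electronic energies from B3LYP-D3(BJ)/def2-SVP; every barrier is taken from the separated molecules. In the gas phase this step's barrier is 16.1 kcal/mol; in a conductor-like polarizable continuum model of acetonitrile it is 11.4 kcal/mol: a change of -4.7 kcal/mol. Across the 45 steps counted in this class, the barrier shifts by a median of -4.7 kcal/mol, in eight of ten steps by -6.5 kcal/mol to -3.3 kcal/mol; this step is not one of the counted; it lies within that span. If a further step of this class is in question, the class's rule gives that step's barrier in the conductor-like model of acetonitrile as the one in the gas phase less 4.7 kcal/mol, the margin being 1.8 kcal/mol (so far does the span reach from its median); what the margin covers is the shift's spread among the counted steps, not a model's error. For the step at hand, 16.1 kcal/mol less 4.7 kcal/mol gives 11.4 kcal/mol, the very value computed in the conductor-like model of acetonitrile, to the tenth; without the 4.7 kcal/mol of the rule the gap is 4.7 kcal/mol.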